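Start with what is drawn. The reactant `C[C:1](=[O:7])/[C:9](N)=[C:4](\C)N` has a ketone carbon C1 that carries a methyl group and the oxygen O7. C1 is bonded to C9, which bears an amino group and is double-bonded to C4. C4 in turn holds a methyl group and a second amino group. The four reacting atoms O7, C1, C9 and C4 thus make one chain of two double bonds joined by a single bond.

The product `C[C@@:1]12[O:7][C@:9]1(N)[C@@:4]2(C)N` keeps every substituent where it was. Two bonds are new: C1-C4 forms, and C9-O7 forms. C9-C4 drops to a single bond, and C1-O7 drops to a single bond. The result is a pair of three-membered rings that share the edge between C1 and C9, one ring all carbon and one holding the oxygen. At the transition state the reacting atoms form a ring of four.

A forecaster who saw only the structures expected a product of very high energy, with the conjugation of the chain given up. It reasoned that so costly a step should have a transition state lying toward the product side. The forecaster argued that neither new bond could close as a plain pairing of a nucleophile with an electrophile. It expected a single pass over one saddle point and no intermediate, though with the two closures out of step. The forecaster thought the carbon-carbon closure would come first, because two carbon centres should pair more readily than a carbon with the oxygen. It reasoned further that the carbon ring, once closed, would push O7 onto C9. The barrier was expected to be very high.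

Now the walk along the path. Two conventions are needed: energies are given in electronic energy at B3LYP-D3(BJ)/def2-SVP in the gas phase, unless something else is named, and a barrier is counted from the minimum at the reactant end of the path, and bond orders are Wiberg bond orders in the IAO basis.

The place to look near the start is the gap between C1 and C4 and the gap between the oxygen and the inner carbon C9. 24% into the stretch of the path in which the bonds change, the electronic energy at B3LYP-D3(BJ)/def2-SVP in the gas phase stands at 59.6 kcal/mol above the minimum at the reactant end of the path; C1-C4 is 2.09 Å long (bond order 0.18), C9-O7 is 2.29 Å long (0.12).

How high is the top? The calculation gives an 82.9 kcal/mol barrier in electronic energy above the minimum at the reactant end of the path at B3LYP-D3(BJ)/def2-SVP in the gas phase. A single-point check on the same geometries gives an 80.9 kcal/mol barrier in electronic energy above the minimum at the reactant end of the path at ωB97M-V/def2-TZVP//B3LYP-D3(BJ)/def2-SVP in the gas phase. On the height, the blind forecast of 80.0 kcal/mol for the barrier in electronic energy above the minimum at the reactant end of the path at B3LYP-D3(BJ)/def2-SVP in the gas phase came out 2.9 kcal/mol too low.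

Where on the path does that top sit? On this question, the blind forecast that the transition state would be late does not hold: judged by how far the bond changes have come, the transition state is central.

Beyond the top, the thing to watch is the oxygen and its distance to C9, set against the state of the carbon ring. 74% into the stretch of the path in which the bonds change, the electronic energy at B3LYP-D3(BJ)/def2-SVP in the gas phase stands at 77.9 kcal/mol above the minimum at the reactant end of the path; C1-C4 is 1.59 Å long (bond order 0.83), C9-O7 is 1.94 Å long (0.49).

Which of the two closures does the work when? On the sequence, the blind forecast that C1-C4 would change before C9-O7 along the path holds: along the path C1-C4 changes before C9-O7.

What remains is whether the path pauses anywhere between the two closures. On that, the forecast that the path would run in one stage holds: the path has a single stage.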